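What can be read off the drawing before any number is asked for? The reactant `N/[CH:2]=[C:7](/N)[C@H:5](N)[C:9](=O)O` is a chain of three carbons, C2, C7 and C5, and each of them bears an amino group. C5 is the saturated carbon and also carries C9, the carbon of the carboxylic acid group. The double bond is drawn between C7 and C2. In the product `N[C@@H:2]([C:9](=O)O)/[C:7](N)=[CH:5]\N` the acid group stands on C2 and the double bond is drawn between C7 and C5. The whole step is `N/[CH:2]=[C:7](/N)[C@H:5](N)[C:9](=O)O>>N[C@@H:2]([C:9](=O)O)/[C:7](N)=[CH:5]\N`. C9-C2 forms and C5-C9 breaks. C5-C7 rises to a double bond, while C7-C2 drops to a single bond. The reacting atoms C2, C7, C5 and C9 make up a ring of four atoms at the transition state.

What would one say from the structures alone? The forecaster reasoned that the two ends of the chain trade roles and that the profile should therefore be symmetric about its middle. From that it inferred that neither bond change would run ahead of the other, and that the transition state should be central. It expected no intermediate and no shoulder, so the path should run in one stage. On the height, the forecaster argued that a shift of a carbon across a double bond should be costly in itself. It thought that the three amino groups and the carbonyl of the migrating group would take part of that cost away, and it guessed its barrier on that balance.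

Each of these points has to be checked against the path. Two conventions are needed beforehand. For the energies, the level is B3LYP-D3(BJ)/def2-SVP in the gas phase and the energies are given in electronic energy, unless something else is named; a barrier is counted from the minimum at the reactant end of the path. For the state of a bond, bond orders are Wiberg bond orders in the IAO basis.

Where do the atoms stand at the reactant end of the stretch, and what has been paid there? In the calculation, at 3% of the stretch of the path in which the bonds change the electronic energy at B3LYP-D3(BJ)/def2-SVP in the gas phase is 25.1 kcal/mol above the minimum at the reactant end of the path, with C9-C2 at 2.36 Å (bond order 0.10), C5-C9 at 1.54 Å (0.90). The thing to watch from here on is the position of C9 between its two partners, C5 and C2.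

Where is the top? The blind forecast that the transition state would be central holds: judged by how far the bond changes have come, the transition state is central.

How high is it? The path's own summit corresponds to a barrier in electronic energy above the minimum at the reactant end of the path at B3LYP-D3(BJ)/def2-SVP in the gas phase that comes to 58.3 kcal/mol. A second level on the same geometries yields a barrier in electronic energy above the minimum at the reactant end of the path at ωB97M-V/def2-TZVP//B3LYP-D3(BJ)/def2-SVP in the gas phase that comes to 57.5 kcal/mol. On the height, then: the blind forecast of 35.0 kcal/mol for the barrier in electronic energy above the minimum at the reactant end of the path at B3LYP-D3(BJ)/def2-SVP in the gas phase came out 23.3 kcal/mol too low.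

Is there any halt between the two ends? The blind forecast that the path would run in one stage holds: the path runs in one stage.

What remains is the timing of the two bonds to C9. As for the sequence, the forecast that the two bonds would change together along the path does not hold: along the path C5-C9 lags behind C9-C2.

Finally the look at the product end, with the same two distances in view: at 96% of the stretch of the path in which the bonds change the electronic energy at B3LYP-D3(BJ)/def2-SVP in the gas phase is 27.9 kcal/mol above the minimum at the reactant end of the path, with C9-C2 at 1.53 Å (bond order 0.92), C5-C9 at 2.32 Å (0.11).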